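`[Pd+:1]([c:6]1oc(nc1-c1ccc(OC(F)(F)F)cc1)COc1ccc(F)c(C(N)=O)c1F)(<-[OH:2][B-:3]([c:4]1ccc(F)cc1)(O)O)<-[P:5](c1ccccc1)(C)C`

On both sides of this step, palladium keeps its oxazole ring, held through C6, and that ring keeps its trifluoromethoxyphenyl group and its side chain, a methylene ether leading to the difluorinated benzamide. The phosphine stays on palladium, and O2 stays between palladium and boron, drawn as an arrow to the metal. Here is the step: `[Pd+:1]([c:6]1oc(nc1-c1ccc(OC(F)(F)F)cc1)COc1ccc(F)c(C(N)=O)c1F)(<-[OH:2][B-:3]([c:4]1ccc(F)cc1)(O)O)<-[P:5](c1ccccc1)(C)C>>[Pd:1]([c:4]1ccc(cc1)F)(<-[P:5](C)(C)c1ccccc1)(<-[OH:2][B:3](O)O)[c:6]1c(nc(COc2ccc(F)c(c2F)C(N)=O)o1)-c1ccc(cc1)OC(F)(F)F`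

The phosphine is dimethylphenylphosphine, bound through P5. The source of coordinates and energies is the neural network potential OrbMol v2. Before the arrow, palladium holds C6, the phosphine and O2, and the drawing gives the metal a positive charge. B3 carries a negative charge and holds O2, a pair of further hydroxyl groups and the para-fluorophenyl ring through C4. After the arrow, both charges are gone, and the boron holds only its oxygens. As drawn, the step is a transmetalation from a bound boronate. The para-fluorophenyl ring is the group that moves, and the benzamide, its fluorines and the ether link change no bonds. C4 leaves B3 for Pd1.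

Does C4 reach palladium before the new bond appears in the drawing? C4 already touches Pd1 at the start, though the drawing shows no bond between the two. The angle Pd1-C4-B3 is 84° in the first minimum and 77° at the transition state. How do the bonds at C4 change along the way? Pd1-C4 moves from 2.32 Å through 2.13 Å in the transition state to 2.04 Å. In the first minimum C4-B3 is 1.65 Å, at the saddle point 2.00 Å. How are the groups arranged around the metal during the transfer? Around Pd1, C4 faces P5 and O2 faces C6 at the transition state. The angle C6-Pd1-O2 is 170° in the first minimum, 168° at the saddle point and 176° in the second minimum. What happens to the phosphine and the oxazole carbon during the exchange? Pd1-P5 is 2.24 Å in the first minimum, 2.30 Å at the saddle and 2.37 Å in the second minimum. Pd1-C6 moves from 1.95 Å through 1.96 Å in the transition state to 1.95 Å. And what becomes of the boron? The sum of the three oxygen-boron-oxygen angles at B3 moves from 329° through 343° at the saddle to 360°.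

Now for the energies. Gas-phase electronic energy is meant, counted from the starting minimum. The transfer passes through a saddle point 10.5 kcal/mol above the start. The path was traced from one initial conformer. Counted from the start, the final form is 7.7 kcal/mol lower. The product side faces a return barrier of 18.2 kcal/mol. The potential was trained to match ωB97M-V with def2-TZVPD. Keep these figures beside the drawing when you plan the coupling. Only this step of the cycle was calculated.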